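The forecaster pictured the reaction `N#Cc1ccc(/[CH:7]=[CH:3]/[O:1][CH2:2][C:9]#[CH:4])cc1>>N#Cc1ccc([C@H:7]([CH:4]=[C:9]=[CH2:2])[CH:3]=[O:1])cc1` as one cyclic reorganisation of the six atoms O1, C2, C9, C4, C7 and C3. As drawn, from left to right, this step is a propargyl Claisen-type [3,3]-sigmatropic rearrangement to an allene. In the drawing O1 links C3 to C2, C2 is a methylene carbon attached to the alkyne, and the triple bond joins C9 and C4. C7 forms a double bond with C3 and carries the aryl ring, whose cyano group stands in the para position. Neither side carries a formal charge. From left to right C7-C4 forms, O1-C2 breaks, C3-O1 rises to a double bond, C2-C9 rises to a double bond, and C7-C3 drops to a single bond. The triple bond ends as one of the two double bonds of the allene. On the right, C7 bears the aryl ring, the aldehyde carbon C3 and the allene end C4.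

The forecaster reasoned that no charged intermediate should appear. It reasoned that the oxygen should keep its electrons and turn the enol ether into an aldehyde at C3. It expected a single transition state with the reorganisation spread over all six atoms. The forecaster argued that C7 should carry some delocalised and partly radical-like character at that point. It reasoned that the conjugated aryl ring should stabilise that character. The cyano group was thought to be too remote to change much. The forecaster reasoned that the linear alkyne end C4 should bend toward C7 less willingly than an alkene end would, and that this should push the barrier up. The forecaster concluded that these influences should balance in its figure for the barrier. One would expect C7-C4 to be the longer of the two distances at the transition state. The forecaster argued that both bonds should be partly made or broken to comparable degrees. It concluded that the transition state should sit centrally along the path and should resemble neither end.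

The energies from here on need a common footing: barriers are counted from the reactant at its lowest located minimum; unless something else is named they are given in free energy (harmonic, 1 atm), in the gas phase, at ωB97M-V/def2-TZVP//B3LYP-D3(BJ)/def2-SVP. How high is the climb? The barrier in free energy (harmonic, 1 atm) above the reactant at its lowest located minimum in the gas phase, always with the saddle point and the minima on both sides as optimised at B3LYP-D3(BJ)/def2-SVP, comes to 26.4 kcal/mol at B3LYP-D3(BJ)/def2-SVP, 27.1 kcal/mol at B3LYP/6-31G(d), 31.3 kcal/mol at M06-2X/6-31G(d), 31.5 kcal/mol at ωB97X-D/def2-TZVP and 30.7 kcal/mol at ωB97M-V/def2-TZVP. The blind forecast of 31.0 kcal/mol for the barrier in free energy (harmonic, 1 atm) above the reactant at its lowest located minimum at ωB97M-V/def2-TZVP//B3LYP-D3(BJ)/def2-SVP in the gas phase lies 0.3 kcal/mol over the calculated value and counts as a hit. Across the whole step the calculation finds a -20.3 kcal/mol reaction energy in free energy (harmonic, 1 atm) between the separate, relaxed molecules of the two sides at ωB97M-V/def2-TZVP//B3LYP-D3(BJ)/def2-SVP in the gas phase. What does a continuum medium do to the barrier? Going from the gas phase to the SMD (solvation model based on density) continuum model of toluene at B3LYP-D3(BJ)/def2-SVP, in electronic energy, moves the barrier, counted from the reactant at its lowest located minimum, by 0.3 kcal/mol, which counts as about the same. Going from the gas phase to a conductor-like polarizable continuum model of toluene at B3LYP-D3(BJ)/def2-SVP, in electronic energy, moves the barrier, counted from the reactant at its lowest located minimum, by 0.6 kcal/mol, which counts as about the same. Going from the gas phase to the SMD (solvation model based on density) continuum model of acetonitrile at B3LYP-D3(BJ)/def2-SVP, in electronic energy, raises the barrier, counted from the reactant at its lowest located minimum, by 1.2 kcal/mol.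

Now the geometry of the two bonds that form and break as drawn. The optimised structures place O1-C2 at 1.42 Å at the reactant end of the path and O1-C2 at 1.86 Å at the transition state. The forecast of 1.95 Å for O1-C2 is 0.09 Å longer than the calculated value and counts as a hit. The carbon-carbon partner stands with C7-C4 at 1.51 Å at the product end of the path and C7-C4 at 2.25 Å at the transition state. The forecast of 2.20 Å for C7-C4 is 0.05 Å shorter than the calculated value and counts as a hit.

The electronic description comes next, and for it charges are IAO charges and bond orders are Wiberg bond orders in the IAO basis, at B3LYP-D3(BJ)/def2-SVP. The saddle point carries a C7-C4 bond order of 0.30 at the transition state and an O1-C2 bond order of 0.47. Around the ring stand a C3-O1 bond order of 1.40, a C2-C9 bond order of 1.38 and a C7-C3 bond order of 1.43. The old alkyne keeps a C9-C4 bond order of 2.46. How is charge placed on the atoms of the breaking bond? The oxygen appears as O1 with a charge of -0.31 e at the reactant end of the path and O1 with a charge of -0.39 e at the transition state. Its partner appears as C2 with a charge of -0.05 e at the reactant end of the path and C2 with a charge of -0.12 e at the transition state. The carbons of the new bond show C7 with a charge of -0.20 e at the reactant end of the path and C7 with a charge of -0.17 e at the transition state, then C4 with a charge of -0.20 e at the reactant end of the path and C4 with a charge of -0.16 e at the transition state.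

Along the path the bonds change in one stage. How far have the bonds come at the saddle point? In the calculation C7-C4 has made 30% of its change in bond order at the transition state, and O1-C2 has made 50% of its change in bond order. The bonds are thus less evenly advanced than the forecaster expected, with the breaking of O1-C2 ahead of the forming of C7-C4. The two forming and breaking bonds have made 40% of their change in bond order on average. The blind forecast that the transition state would be central does not hold: the saddle point is early.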